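How far does the barrier of this step move between two kinds of calculation, and what should I allow for on a next step of its class?

Start with what stands on the reacting atoms in the drawing `C[C:4](C)=[C:8](N)[C:9](N)=[O:1]>>C[C:4]1(C)[O:1][C:9](N)=[C:8]1N`: C4 carries two methyl groups, C8 carries an amino group, and C9 carries a second amino group beside its oxygen O1. In this step, as in every member of its class, a carbon-oxygen bond forms, a carbon-carbon single bond becomes a double bond, a carbon-carbon double bond becomes a single bond and a carbon-oxygen double bond becomes a single bond; the members are steps that start from one molecule, all from a public data set and recomputed here. Membership goes by the changing bonds and by which of them share an atom, not by what else the molecule bears; the largest member has 9 non-hydrogen atoms.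

The reactant is an open-chain amide: O1 is the carbonyl oxygen on C9, C9 is joined to C8 by a single bond, and C8 is joined to C4 by a double bond. This places O1 and C4 at the two ends of a chain of four atoms, O1, C9, C8 and C4. The new bond C4-O1 forms between those ends. C8-C4 drops to a single bond, C9-C8 rises to a double bond, and C9-O1 drops to a single bond. The product is a four-membered ring holding one oxygen: O1 now bridges C4 and C9, C4 bears O1 beside its two methyl groups, and the ring's double bond joins C8 and C9, each with its amino group.

Geometries from B3LYP-D3(BJ)/def2-SVP; on them electronic energies in the gas phase, barriers from the minimum at the reactant end of the path. Between B3LYP/def2-SVP and B3LYP-D3(BJ)/def2-SVP this step's barrier moves by +0.4 kcal/mol: from 58.7 kcal/mol to 59.1 kcal/mol. Eight of ten of the 123 steps of its class computed alike show a move between -0.2 kcal/mol and +0.7 kcal/mol, with a median of +0.3 kcal/mol: this step lies inside that span. The class's median move is small, +0.3 kcal/mol, so it is the allowance that counts; what carries over to a next step computed alike is the barrier at B3LYP/def2-SVP plus the class's median, with an allowance of 0.5 kcal/mol, as an estimate of the barrier at B3LYP-D3(BJ)/def2-SVP: eight of ten or more of the counted steps lay inside. This step's own barriers, 58.7 kcal/mol at B3LYP/def2-SVP and 59.1 kcal/mol at B3LYP-D3(BJ)/def2-SVP, differ by 0.4 kcal/mol; adding the median gives 59.0 kcal/mol and leaves 0.1 kcal/mol: within the allowance. This step is itself among the 123 steps counted.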